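How far along its path does the saddle point of this step lie, and does it stand where others of its kind stand?

Let us begin at the reactant end of the path, before any bond has started to change. The step as drawn is `CC(=O)[N-:4]/[N+:9](C)=[N:7]/C.FC(F)[C:2]#[CH:1]>>CC(=O)[N:4]1[N:9](C)[N:7](C)[C:2](C(F)F)=[CH:1]1`.

The step drawn here, read from left to right, is a 1,3-dipolar cycloaddition of an azimine to an alkyne.

At the reactant end there are two separate molecules. The one on the left, `C/[N:7]=[N+:9](\C)[N-:4]C(C)=O`, is the azimine: a chain of three nitrogen atoms, N4, N9 and N7. N4 carries a formal negative charge and N9 a formal positive charge. N9 is joined to N4 by a single bond and to N7 by a double bond. The other molecule, `[CH:1]#[C:2]C(F)F`, is the alkyne, with a triple bond between C1 and C2.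

Now look at what sits on the reacting atoms. N4, one end of the chain, bears an acetyl group. N7, the other end, bears a methyl group, and N9, the middle atom, bears a methyl group too. On the alkyne, C2 bears a difluoromethyl group and C1 bears a hydrogen atom.

Next, read off what has to change on the way to `CC(=O)[N:4]1[CH:1]=[C:2](C(F)F)[N:7](C)[N:9]1C`. Two bonds form, both between the two molecules: N7-C2 and N4-C1. The ends of the nitrogen chain are thus tied to the two alkyne carbons, N7 to the carbon with the difluoromethyl group and N4 to the carbon with the hydrogen. N7-N9 drops to a single bond. C2-C1 drops to a double bond. N9-N4 is drawn as a single bond on both sides, and no bond breaks as drawn.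

The formal charges on N4 and N9 are gone in the product, where N4, N9, N7, C2 and C1 are joined in a ring. Every group stays on its atom: the acetyl group on N4, the two methyl groups on N9 and N7, the difluoromethyl group on C2, the hydrogen on C1. At the saddle point the reacting atoms form a ring of five atoms.

Your question then comes to this: how far have N7-C2 and N4-C1 come at the saddle point, and where does that stand among steps of the same class?

A bond's progress is the share made of its change in Wiberg bond order from end to end of the path; the energies, electronic, in the gas phase, at B3LYP-D3(BJ)/def2-SVP, count from the complex of the two partners.

The barrier comes to 14.3 kcal/mol, the reaction energy to -50.2 kcal/mol.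

At the saddle point N7-C2 measures 2.22 Å (bond order 0.30) and N4-C1 measures 2.11 Å (bond order 0.34).

At the saddle point the two forming bonds have come 29% of their way on the mean; its class, 158 steps computed alike, has a median of 30%, with eight of ten from 28% to 32%: this step lies at the lower edge of that span.

Halved at the median of their reaction energies, -51.5 kcal/mol, these steps show a median of 29% at the saddle points of the more downhill half and of 30% in the other half: in this class the two halves do not part clearly; this step is of the less downhill half.

Beside two other classes computed alike, from the most downhill on, each with its median reaction energy and the median of how far the bonds have come at its saddle points: this step's class, 158 steps: -51.5 kcal/mol, 30%; a Wolff rearrangement, 90 steps: -23.2 kcal/mol, 40%; an ester pyrolysis (syn elimination of an acid from a carboxylic or carbonic ester), 54 steps: +9.6 kcal/mol, 53%. At the more reliable ωB97M-V/def2-TZVP the median reaction energy for the Wolff rearrangement would be about -33 kcal/mol in place of -23.2 kcal/mol.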